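`[CH:5]#[CH:3].C[B:1](Br)[Br:2]`

Two bonds have to be made, C5-B1 and C3-Br2, and one has to be broken, B1-Br2, in the reaction `[CH:5]#[CH:3].C[B:1](Br)[Br:2]>>C[B:1](Br)/[CH:5]=[CH:3]\[Br:2]`. As drawn, from left to right, this step is a haloboration of an alkyne, boron and the halogen adding to one side over four centres. The alkyne is ethyne, whose carbons C5 and C3 each carry one hydrogen and are joined by a triple bond. The borane has three neighbours on B1: a methyl group and two bromine atoms, of which Br2 is the one that reacts. C5 and C3 are alike as drawn, and the labels place boron on C5. In the product, C5-C3 is a double bond, and B1 and Br2 stand on the same side of it as drawn. That product is a borane and a bromoalkene in one molecule: a two-carbon unit with boron at one end and bromine at the other. The barriers told here are electronic energies, all at B3LYP-D3(BJ)/def2-SVP; no structure was relaxed in a solvent model: each such model acts on the gas-phase geometries as they are; as its zero a barrier has the separated molecules. In the gas phase this step's barrier is 12.1 kcal/mol; in a conductor-like polarizable continuum model of acetonitrile it is 9.3 kcal/mol, a shift of -2.8 kcal/mol with the change of medium. Looking at all 56 counted steps of this class, the same change of medium shifts the barrier by -3.3 kcal/mol in the median, and by -5.6 kcal/mol to -1.0 kcal/mol in eight of ten; this step belongs to those counted and lies within that span. When a further step of the class is taken up, to get the barrier in the conductor-like model of acetonitrile, take 3.3 kcal/mol off the one in the gas phase, plus or minus 2.3 kcal/mol, the farthest that the span runs from its median; what the margin covers is the shift's spread among the counted steps, not a model's error; at 2.3 kcal/mol the margin is over half of the median's 3.3 kcal/mol: the rule says which way the barrier shifts rather than how far. Carried out on this step, the rule gives 12.1 kcal/mol less 3.3 kcal/mol, that is 8.8 kcal/mol; in the conductor-like model of acetonitrile the calculation finds 9.3 kcal/mol, and that leaves 0.5 kcal/mol, inside the margin; the barrier in the gas phase, left as it is, lies 2.8 kcal/mol from the value computed in the conductor-like model of acetonitrile.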